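A: The forecaster thought at once of a methoxy group shifting from one carbon to its neighbour. That is what the drawings say too: in the reactant `C=C(C)[C:5](N)([C-:3]=[NH2+:8])[O:6]C` O6 is bonded to C5, and in the product `C=C(C)/[C:5](N)=[C:3](/[O:6]C)[NH2:8]` it is bonded to C3.

B: Then C3-O6 forms and C5-O6 breaks. What else do the drawings show?

A: C3 bears a formal negative charge in the reactant, beside a nitrogen with a formal positive charge. The product is drawn with no formal charges. The three reacting atoms C3, C5 and O6 form a ring at the transition state.

B: How did the forecaster get from there to a barrier?

A: The forecaster reasoned that quenching the charges would give a large driving force. It reasoned that the amino group and the alkene on C5 would help that carbon bear a partial positive charge. It thought that the positively charged nitrogen would let C3 accept an oxygen lone pair. The forecaster argued that the bridging oxygen could assist both bond changes, so the barrier should be moderate.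

B: And the geometry?

A: The forecaster pictured the oxygen bridging the two carbons, with both contacts expected to be stretched beyond an ordinary single bond. The forming bond was expected to be somewhat longer than the breaking one. On the position of the saddle point, the forecaster judged that it would be central.

B: Now the calculation. What does the saddle point look like?

A: For the oxygen bridge the calculation gives lengths of 1.85 Å for C3-O6 and 2.10 Å for C5-O6 at the transition state.

B: How are bond orders defined here?

A: A note on that: bond orders are Wiberg bond orders in the IAO basis and charges are IAO charges, at B3LYP-D3(BJ)/def2-SVP on the data set's geometries. The calculation gives a C3-O6 bond order of 0.50 at the transition state and a C5-O6 bond order of 0.22.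

B: How far has each bond changed?

A: On the forming bond, C3-O6 stands at 48% of its change in bond order. On the breaking bond, C5-O6 stands at 78% of its change in bond order. On the two side by side: at the transition state, C5-O6 is further along than C3-O6.

B: Where does the charge sit on the three ring atoms?

A: The calculation finds C5 with a charge of 0.27 e at the transition state, C3 with a charge of -0.15 e and O6 with a charge of -0.49 e.

B: Then the energies. By what convention?

A: Throughout, energies are given in electronic energy at B3LYP-D3/TZVP in the gas phase, unless something else is named, and a barrier is counted from the reactant as the data set optimised it on its own. The saddle point and the energies, at B3LYP-D3/TZVP, come from the RGD1 data set, which assigned the saddle point to this reaction with a trained classifier and reports no path followed from it at a DFT level; ours, on the data set's geometries, are the bond orders and charges, at B3LYP-D3(BJ)/def2-SVP.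

B: How high is the climb?

A: The calculation gives a barrier in electronic energy at B3LYP-D3/TZVP in the gas phase (above the reactant as the data set optimised it on its own) that comes to 29.9 kcal/mol.

B: And between the two sides?

A: It gives a reaction energy of -32.3 kcal/mol in electronic energy at B3LYP-D3/TZVP in the gas phase (between the molecules of the two sides, each as the data set optimised it on its own). For the way back it gives a reverse barrier in electronic energy at B3LYP-D3/TZVP in the gas phase (above the product as the data set optimised it on its own) that comes to 62.1 kcal/mol.

B: Take the forecast item by item. The barrier?

A: On the barrier: the blind forecast of 16.0 kcal/mol for the barrier in electronic energy at B3LYP-D3/TZVP in the gas phase (above the reactant as the data set optimised it on its own) came out 13.9 kcal/mol too low.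

B: The forming bond?

A: On its length: the blind forecast of 2.05 Å for C3-O6 at the transition state came out 0.20 Å too long.

B: The breaking bond?

A: On its length: the forecast of 1.85 Å for C5-O6 came out 0.25 Å too short.

B: And the position of the transition state?

A: On that: the blind forecast that the transition state would be central does not hold: the saddle point is late.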